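`C/[N:6]=[CH:3]/[CH:2]=[C:7](/C)[O:1][C:4](C)=O>>C[N:6](/[CH:3]=[CH:2]\[C:7](C)=[O:1])[C:4](C)=O`

`CC[C:3](/[CH:2]=[C:7](/C)[O:1][C:4](C)=O)=[N:6]\C>>CC/[C:3](=[CH:2]/[C:7](C)=[O:1])[N:6](C)[C:4](C)=O`

Read from left to right, both reactions drawn here are of one class: each is a 1,5-shift of an acyl group from oxygen to nitrogen.

Both reactions share one chain of reacting atoms, N6, C3, C2, C7 and O1, and both move the same acetyl group, whose carbonyl carbon is C4. In the hydrogen member and in the ethyl member alike, the reactant is an enol acetate joined to an imine. C7 is the enol carbon and bears a methyl group and O1, which carries the acetyl group. C2 links C7 to the imine carbon C3, and the imine nitrogen N6 bears a methyl group. In one step, N6-C4 forms and O1-C4 breaks. C7-O1 rises to a double bond, as does C3-C2, while N6-C3 and C2-C7 each drop to a single bond. The two members differ at C3 alone: the hydrogen member has a hydrogen atom there, the ethyl member an ethyl group. This group stands on the imine carbon, next to N6, the atom that takes up C4, and C3 itself is part of neither N6-C4 nor O1-C4. Each product is a methyl ketone with its carbonyl at C7-O1, linked through the alkene C2-C3 to N6, now an amide nitrogen bearing the methyl and acetyl groups.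

No structure is optimised anew for the other kind of energy: geometries and harmonic frequencies are those of B3LYP-D3(BJ)/def2-SVP; no lower barrier is named where the two lie within 1.0 kcal/mol; for either member a barrier is the height above the reactant at its lowest located minimum; the numbers compared are barriers at B3LYP-D3(BJ)/def2-SVP in the gas phase; a free energy here means 298.15 K and an ideal gas at 1 atm for every molecule. The hydrogen member comes to a barrier of 8.2 kcal/mol in electronic energy, the ethyl member to one of 5.8 kcal/mol: the two lie 2.4 kcal/mol apart, and the ethyl member has the lower barrier. The hydrogen member's barrier stands at 10.3 kcal/mol and the ethyl member's at 8.2 kcal/mol in free energy; between the two lies a gap of 2.1 kcal/mol, the ethyl member being the lower. Going from electronic energy to free energy, the barrier of the hydrogen member moves by +2.1 kcal/mol, that of the ethyl member by +2.4 kcal/mol: the gap (the ethyl member's barrier less the hydrogen member's) goes from -2.4 kcal/mol to -2.1 kcal/mol and so moves by 0.3 kcal/mol. With 171 pairs of 150 reactions of this class counted, the median size of a barrier's move is 2.2 kcal/mol, that of a gap's move 0.4 kcal/mol; 1.0 kcal/mol or less is the move of eight gaps in ten; among the 104 pairs with a called gap in electronic energy the order is the same in free energy for 93, the other way round for none and too close to call for 11; this pair is one of those counted. Turning to a further pair of the class, the gap in free energy is estimated as the gap in electronic energy, plus or minus 1.0 kcal/mol in eight cases of ten; a barrier by itself moves by 2.2 kcal/mol in the median, at least twice as far as a gap (0.4 kcal/mol); these numbers leave aside how near the harmonic treatment comes to the truth. Here the gap moves by 0.3 kcal/mol, which is within the allowance of 1.0 kcal/mol; the order of the two holds, with the ethyl member the lower in electronic energy as in free energy.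

How often such an estimate holds was counted on some computed cases of the class; for further cases it may hold less often.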